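`O=[C:2]=[CH:8]F.C[Si](C)(C)OC[CH:9]=[O:4]>>C[Si](C)(C)OC[C@H:9]1[C@@H:8](F)[C:2](=O)[O:4]1`

`O=[C:2]=[CH:8]Br.C[Si](C)(C)OC[CH:9]=[O:4]>>C[Si](C)(C)OC[C@H:9]1[C@@H:8](Br)[C:2](=O)[O:4]1`

The two reactions drawn here belong to one class: read from left to right, each is a [2+2] cycloaddition of a ketene with a carbonyl compound to a beta-lactone.

The aldehyde is the same in the fluoro member and the bromo member: its carbonyl carbon C9, double-bonded to O4, carries one hydrogen and a methylene group, and that methylene group bears an oxygen capped by a trimethylsilyl group. Each ketene has a central carbon C2, double-bonded to its own oxygen and to the terminal carbon C8, and C8 also carries one hydrogen. Two bonds form in both reactions: C8-C9 and C2-O4. No bond breaks as drawn; C8-C2 drops to a single bond, and C9-O4 drops to a single bond. The one group that is changed stands on C8, an atom that gains a bond: it is a fluorine atom in the fluoro member and a bromine atom in the bromo member. The silyl ether lies further off, two atoms along the side chain from C9. Each product is a four-membered lactone ring of three carbons and one oxygen. The ring runs from C9 through C8, C2 and O4 back to C9. In it, C2 keeps its exocyclic carbonyl oxygen, C8 holds the halogen and its hydrogen, and C9 holds the silyl ether side chain.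

Both members' barriers are counted from the separated molecules; each structure is the one optimised at B3LYP-D3(BJ)/def2-SVP, whatever the level of its energy; at 1.0 kcal/mol or less a gap counts as too close to call; every barrier below is an electronic energy in the gas phase.

The fluoro member's barrier stands at 4.7 kcal/mol and the bromo member's at 11.9 kcal/mol at B3LYP-D3(BJ)/def2-SVP; the gap is 7.2 kcal/mol, and the lower barrier is the fluoro member's.

At B3LYP-D3(BJ)/def2-TZVP, the fluoro member has a barrier of 9.2 kcal/mol and the bromo member one of 15.8 kcal/mol: the fluoro member has the lower barrier, by 6.6 kcal/mol.

From B3LYP-D3(BJ)/def2-SVP to B3LYP-D3(BJ)/def2-TZVP the fluoro member's barrier moves by +4.5 kcal/mol and the bromo member's by +3.9 kcal/mol; the gap between the two, counted as the bromo member's barrier less the fluoro member's, changes from +7.2 kcal/mol to +6.6 kcal/mol, by 0.6 kcal/mol.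

Across 461 counted pairs of 357 reactions in this class, barriers move by 2.8 kcal/mol in the median, gaps by 0.4 kcal/mol, each taken without its sign; in eight of ten pairs the gap moves by 0.8 kcal/mol at most; counted over the 338 pairs whose gap is called at B3LYP-D3(BJ)/def2-SVP: the same order at B3LYP-D3(BJ)/def2-TZVP in 323, the other order in none, too close to call in 15; this pair is one of those counted.

If a further pair of this class is in question, the gap at B3LYP-D3(BJ)/def2-TZVP is usually found within 0.8 kcal/mol of the gap at B3LYP-D3(BJ)/def2-SVP; a single barrier is another matter: its median move, 2.8 kcal/mol, is at least twice the gap's, 0.4 kcal/mol; these numbers leave aside how near either level comes to the truth.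

Worked on this pair: a move of 0.6 kcal/mol, within the allowance of 0.8 kcal/mol; and the order stands: the lower barrier is the fluoro member's at B3LYP-D3(BJ)/def2-SVP and at B3LYP-D3(BJ)/def2-TZVP.

How often such an estimate holds was counted on some computed cases of the class; for further cases it may hold less often.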